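Student: What happens in `N[C:4](=O)[N@H+:3]([O-:1])[CH3:5]>>N[C:4](=O)[NH:3][O:1][CH3:5]`, and how much does its barrier depend on the calculation?

Tutor: C5-O1 has to be made and C5-N3 has to be broken. In this step a carbon-oxygen bond forms and a carbon-nitrogen bond breaks; the steps of its class, steps that start from one molecule, taken from a public data set and computed anew, all share this pattern of bonds between the same elements. In the steps of one class the same bonds change and the same ones share an atom; the members have at most 10 non-hydrogen atoms.

Start with the reactant, a small neutral molecule built on a urea skeleton. Its central atom is N3, which as drawn has four bonds: one to the methyl carbon C5, one to O1, one to the carbonyl carbon C4 and one to a hydrogen. N3 carries a formal positive charge. O1 is bonded to N3 alone and carries a formal negative charge. C4 bears a doubly bonded oxygen and an amino group beside its bond to N3. C5 has three hydrogens, and its one bond to a non-hydrogen atom is the bond to N3. C5 and O1 are both attached to N3, so the methyl group shifts between neighbouring atoms. In the product C5-O1 is the new bond: O1 now bears the methyl group and N3, and N3 bears O1, C4 and its hydrogen, with both formal charges gone.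

Barriers from the minimum at the reactant end of the path, in electronic energy, in the gas phase, on geometries optimised at B3LYP-D3(BJ)/def2-SVP. +0.5 kcal/mol: by so much this step's barrier moves from B3LYP/def2-SVP, 59.0 kcal/mol, to B3LYP-D3(BJ)/def2-SVP, 59.5 kcal/mol. In its class, 145 steps computed alike, the same change comes to +0.8 kcal/mol in the median and to between +0.2 kcal/mol and +1.2 kcal/mol in eight of ten: this step lies inside that span. Take the barrier at B3LYP/def2-SVP of a next step computed alike and add the median of its class; the barrier at B3LYP-D3(BJ)/def2-SVP should lie within 0.6 kcal/mol of that: in the class itself that held for eight of ten or more of the steps. Left as it stands, this step's 59.0 kcal/mol at B3LYP/def2-SVP lies 0.5 kcal/mol from its barrier at B3LYP-D3(BJ)/def2-SVP; with the median added the sum reads 59.8 kcal/mol and misses by 0.3 kcal/mol: within the allowance. This step is itself among the 145 steps counted.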